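What could the forecaster see, and what could it not? It had the structures and the list of changing bonds, and it had no number from the calculation. The step as drawn is `CC(NN)[CH2:7][OH:3]>>CC(NN)[CH:7]=[O:3].[H][H]`. C7 carries H7 and O3, and O3 carries H3. The neighbouring carbon carries a methyl group and the hydrazinyl group. On the right of the arrow, H3-H7 forms as a molecule of dihydrogen, C7-H7 breaks, O3-H3 breaks, and C7-O3 rises to a double bond. The reacting atoms form a ring of four atoms at the transition state.

What has to be known, given only these drawings? A height for the barrier, a length for each breaking bond, and a place for the saddle point along the path. The forecaster thought that nothing from outside would assist. The forecaster reasoned that two strong sigma bonds would have to break in a four-membered arrangement with poor overlap for the hydride transfer. The forecaster judged that the hydrazinyl group could not conjugate directly with the forming carbonyl. That group was expected to offer at most a weak inductive push on the hydride departure from C7, which mistakes the direction of the effect, since a hydrazinyl group withdraws electrons inductively. The methyl group should matter less still. The forecaster concluded that the barrier would stay close to that of an unsubstituted alcohol losing dihydrogen. The forecaster assumed that a carbonyl plus dihydrogen would not repay the two broken bonds. It reasoned that a product lying uphill would place the transition state on the late side. C7-H7 was expected to be stretched a long way there. O3-H3 was expected to lengthen moderately, because a proton should transfer more easily than a hydride.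

Now for the test, beginning with the height and with what a height means here. Energies are given in electronic energy at ωB97M-V/def2-TZVP//B3LYP-D3(BJ)/def2-SVP in the gas phase, unless something else is named, and a barrier is counted from the minimum at the reactant end of the path. Does the answer hang on the method? The optimised geometry comes with a 94.1 kcal/mol barrier in electronic energy above the minimum at the reactant end of the path at B3LYP-D3(BJ)/def2-SVP in the gas phase. A second functional brings a 97.7 kcal/mol barrier in electronic energy above the minimum at the reactant end of the path at M06-2X/def2-TZVP//B3LYP-D3(BJ)/def2-SVP in the gas phase. The third method yields a 96.0 kcal/mol barrier in electronic energy above the minimum at the reactant end of the path at ωB97M-V/def2-TZVP//B3LYP-D3(BJ)/def2-SVP in the gas phase. The blind forecast of 86.0 kcal/mol for the barrier in electronic energy above the minimum at the reactant end of the path at ωB97M-V/def2-TZVP//B3LYP-D3(BJ)/def2-SVP in the gas phase came out 10.0 kcal/mol too low.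

How do the two ends of the path compare? The calculation places between them a reaction energy of 26.3 kcal/mol in electronic energy between the minima at the two ends of the path at ωB97M-V/def2-TZVP//B3LYP-D3(BJ)/def2-SVP in the gas phase.

What happens to the breaking bonds? The path opens with C7-H7 measuring 1.10 Å at the reactant end of the path, and the saddle point has C7-H7 measuring 1.50 Å at the transition state. The forecast of 1.55 Å for C7-H7 came out 0.05 Å too long, which counts as a hit. The bond at oxygen needs the same two numbers. The computed path opens with O3-H3 measuring 0.98 Å at the reactant end of the path, and the saddle point has O3-H3 measuring 1.37 Å at the transition state. The forecast of 1.25 Å for O3-H3 came out 0.12 Å too short. The forming bond remains to be asked about. The optimised saddle point has H3-H7 measuring 1.02 Å, and the path closes with H3-H7 measuring 0.76 Å at the product end of the path.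

Lengths alone leave open how the electrons are shared, and that needs two further quantities. The bond orders are of Wiberg's kind, in the IAO basis and the charges are IAO charges, at B3LYP-D3(BJ)/def2-SVP. Which atoms change their charge on the way to the saddle point? The path starts with 0.13 e on H7 at the reactant end of the path and reaches -0.08 e on H7 at the transition state. The carbon starts with -0.03 e on C7 at the reactant end of the path and reaches 0.20 e on C7 at the transition state. The oxygen starts with -0.55 e on O3 at the reactant end of the path and reaches -0.62 e on O3 at the transition state. The departing proton starts with 0.33 e on H3 at the reactant end of the path and reaches 0.36 e on H3 at the transition state.

What remains of each bond at the saddle point? The calculation finds C7-H7 with a bond order of 0.37, alongside O3-H3 with a bond order of 0.19. Beside these stand H3-H7 with a bond order of 0.27 and C7-O3 with a bond order of 1.17.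

How far has each bond travelled, then? C7-H7 stands at 61% of its change in bond order. O3-H3 stands at 78% of its change in bond order. H3-H7 stands at 26% of its change in bond order. Along the path the bonds change in one stage. On average the three forming and breaking bonds stand at 55% of their change in bond order at the transition state, and the saddle point has a synchronicity of 0.74 at the transition state. As for its place along the path, the blind forecast that the transition state would be late does not hold: the saddle point is central.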